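How far along its path does the saddle point of the step `COC(=O)[C:6](S(C)(=O)=O)=[N+:7]=[N-:4].FC(F)[C:5]#[CH:8]>>COC(=O)[C@:6]1(S(C)(=O)=O)[N:7]=[N:4][C:5](C(F)F)=[CH:8]1` lie, how does that position go with the reaction energy, within the step's class and from class to class, and does this step go with its class?

Two bonds have to be made: C6-C8 is a new bond between the diazo carbon and the end carbon of the alkyne, and N4-C5 is a new bond between the end nitrogen of the diazo group and the inner carbon of the alkyne. The triple bond C8-C5 of the alkyne stands as a double bond in the product, and the double bond C6-N7 of the diazo compound as a single bond. The step drawn here, read from left to right, is a 1,3-dipolar cycloaddition of a diazo compound to an alkyne.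

The diazo compound `COC(=O)[C:6](=[N+:7]=[N-:4])S(C)(=O)=O` holds a chain of three atoms, C6, N7 and N4, with N7 in the middle carrying the formal positive charge and N4 at the end carrying the formal negative charge. C6 bears two groups beyond that chain, a methyl ester group and a methylsulfonyl group, and carries no hydrogen atom. The ester group is joined to C6 through its carbonyl carbon, the sulfonyl group through its sulfur atom. The alkyne `[CH:8]#[C:5]C(F)F` has C5 and C8 as its two triple-bonded carbons. C8 is the end of the alkyne and carries a hydrogen atom. C5 carries a difluoromethyl group, whose carbon holds two fluorine atoms and one hydrogen atom. No bond has to break outright, and no atom leaves.

The product `COC(=O)[C@@:6]1(S(C)(=O)=O)[CH:8]=[C:5](C(F)F)[N:4]=[N:7]1` holds a five-membered ring. In that ring C6 is joined to N7 and to C8, N7 is joined to N4, N4 to C5, and C5 to C8. The ring's double bonds lie between the two nitrogen atoms and between C5 and C8. C6 now bears four different neighbours, the ester group, the sulfonyl group, N7 and C8, and it is drawn as a stereocentre of one configuration. C8 keeps its hydrogen atom and stands next to C6. C5 keeps its difluoromethyl group and stands next to N4.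

Counted from the complex of the two partners, the energies are electronic, at B3LYP-D3(BJ)/def2-SVP in the gas phase; how far a bond has come is measured by the share made of its change in Wiberg bond order from end to end of the path. This step's barrier is 22.3 kcal/mol and its reaction energy -40.7 kcal/mol. The saddle point in numbers: C6-C8 2.19 Å (bond order 0.33) and N4-C5 2.26 Å (bond order 0.27). There the two forming bonds have come 28% of their way on the mean; in its class, 233 steps computed alike, the median is 27% and eight of ten lie between 23% and 30%: this step lies inside that span. These steps split at their median reaction energy, -44.0 kcal/mol: the more downhill half has its saddle points at a median of 25%, the other half at 28%: in this class the bonds have come less far at the saddle points of the more downhill steps; this step is of the less downhill half. Over 87 classes computed alike the classes' saddle points lie at a median of 27% in the most downhill third of the classes, by their median reaction energies (-107.9 kcal/mol to -31.5 kcal/mol), of 39% in the middle third and of 51% in the third at the uphill end (-9.5 kcal/mol to +39.7 kcal/mol); this step's class, at -44.0 kcal/mol, stands in the first third; for related steps textbooks know this direction, the more downhill the earlier the saddle point, as the Hammond postulate. Eight of ten or more of the steps of this step's class keep within 4 points of its median; allow for as much on a next step of the class; less far the more downhill that next step is.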